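`CC[CH2:4][C:1]1([Se@@:5](C)=[O:7])CCC1`

C1 is a carbon of a four-membered carbon ring and carries no hydrogen: beyond its two ring bonds, it is joined to selenium Se5 and to C4 of a three-carbon chain. Se5 carries a methyl group and oxygen O7, drawn with a double bond, and its configuration is drawn as defined. C4 is a methylene carbon bearing H4, one further hydrogen and the ethyl end of the chain. The step as drawn is `CC[CH2:4][C:1]1([Se@@:5](C)=[O:7])CCC1>>CC[CH:4]=[C:1]1CCC1.C[Se:5][OH:7]`. The step drawn here, read from left to right, is a selenoxide syn elimination. One molecule splits into two. The H4-C4 bond breaks, the H4-O7 bond forms, and the C1-Se5 bond breaks. The C4-C1 bond rises to a double bond, and the Se5-O7 bond drops to a single bond. What is new in the hydrocarbon product is that double bond, running out from the ring, with C4 now bearing a single hydrogen. In the selenium product, Se5 bears the methyl group and O7, and O7 now bears the former H4. Electronic energies in the gas phase, barriers from the reactant at its lowest located minimum; both levels on geometries from B3LYP-D3(BJ)/def2-SVP. This step's barrier reads 28.2 kcal/mol at M06-2X/def2-TZVP and 28.6 kcal/mol at ωB97M-V/def2-TZVP, a move by +0.4 kcal/mol. The moves of 151 steps computed alike in its class have the median +0.7 kcal/mol; eight of ten of those steps lie between +0.4 kcal/mol and +1.1 kcal/mol: this step lies at the lower edge of that span. On a next step computed alike the M06-2X/def2-TZVP barrier and the class's median together estimate the barrier that ωB97M-V/def2-TZVP would give, allowance 0.4 kcal/mol: eight of ten or more of the steps counted came within the allowance. With no median added, this step's two barriers, 28.2 kcal/mol and 28.6 kcal/mol, are 0.4 kcal/mol apart; the sum with the median is 28.9 kcal/mol, 0.3 kcal/mol the distance left: within the allowance. The 151 steps counted include this step.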